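Let us put the step on the board: `COc1c(C)c(OC[CH:1]=[CH2:2])[c:3]c2c1Oc1ccccc1[C@H](O)C2>>COc1c(C)c2[c:3](c3c1Oc1ccccc1[C@H](O)C3)[CH2:2][CH:1]CO2`. We make one bond, C2-C3, and we break none outright, while C2-C1 falls to a single bond in the drawing. In the reactant, C3 is the ring carbon that carries the radical centre. One neighbour of C3 is the ring carbon bearing the allyl ether oxygen, and the other is a ring-fusion carbon. C1 and C2 are the two alkene carbons of the allyl group, with C2 as the terminal methylene. In the product, C1 is the radical centre, and the new ring contains the ether oxygen and its methylene. The drawing shows a six-membered ring closure by an aryl radical on an allyl group.

Now we ask how close C2 and C3 come at the transition state. The saddle point shows a C2-C3 separation of 2.33 Å in the transition structure, and the product has C2-C3 at 1.51 Å in the path's last minimum. What, then, happens at the alkene carbons across the three structures? Here we have C2-C1 measuring 1.32 Å at the start of the path, C2-C1 measuring 1.34 Å at the transition state and C2-C1 measuring 1.48 Å at the product end.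

Next we want to know how high the barrier is and where the step lands. For the energies, barriers count from the minimum on the reactant side, in gas-phase free energy (298 K, 1 atm, low modes treated after Grimme). OrbMol v2 (a neural network potential) supplied both energies and geometries. For the climb, the calculation yields a barrier of 7.8 kcal/mol. The step closes with a -37.0 kcal/mol reaction energy between the minima at either end. The path started from a single starting conformer. The potential approximates ωB97M-V in def2-TZVPD.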